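The structures as drawn come first: `CC(=O)[CH:6]=[N+:5]=[N-:2].COC(OC)[C:7](C)=[CH2:4]>>COC(OC)[C@@:7]1(C)[C@@H:6](C(C)=O)[N:5]=[N:2][CH2:4]1`. C6 of the diazo compound carries an acetyl group and one hydrogen, and it is bonded to N5, which is bonded in turn to the terminal N2. In the alkene, C7 bears a methyl group and a carbon with two methoxy groups, whereas C4 is a bare methylene end. Two bonds form, C6-C7 and N2-C4, and the product is a five-membered ring of C6, N5, N2, C4 and C7. The step drawn here, read from left to right, is a 1,3-dipolar cycloaddition of a diazo compound to an alkene. The transition state considered here is the s-trans one, with the oxygen of the carbonyl group on C6 on the side of its bond to C6 away from the double bond C6-N5.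

The forecaster reasoned that the acetyl group should lower the orbitals of the dipole and help the step. It also expected that group to make C6 a poorer nucleophile toward a weakly activated alkene. The forecaster judged the main cost to be that C7 would become a fully substituted carbon next to the acetyl group. From this it expected a barrier somewhat above that of a plain diazo compound and alkene. The forecaster reasoned that exchanging the two pi systems for two new sigma bonds and a nitrogen-nitrogen double bond should be strongly downhill. Loss of conjugation at the acetyl group and the new quaternary centre should temper that gain.

Energies are given in electronic energy at ωB97M-V/def2-TZVP//B3LYP-D3(BJ)/def2-SVP in the gas phase and a barrier is counted from the separated molecules, unless something else is named. The calculation finds a 17.2 kcal/mol barrier at ωB97M-V/def2-TZVP//B3LYP-D3(BJ)/def2-SVP in the gas phase, in electronic energy, above the separated molecules. The blind forecast of 21.0 kcal/mol for the barrier in electronic energy above the separated molecules at ωB97M-V/def2-TZVP//B3LYP-D3(BJ)/def2-SVP in the gas phase proved 3.8 kcal/mol too high.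

Zero-point energy is the energy that molecular vibrations keep even at their lowest level, and a bare electronic energy leaves it out. With that term, the same saddle point stands at an 18.9 kcal/mol barrier at ωB97M-V/def2-TZVP//B3LYP-D3(BJ)/def2-SVP in the gas phase, in electronic energy with zero-point energy, above the separated molecules. The next kind of energy brings an 18.1 kcal/mol barrier at ωB97M-V/def2-TZVP//B3LYP-D3(BJ)/def2-SVP in the gas phase, in enthalpy, above the separated molecules. Passing to free energy, the step shows a 33.4 kcal/mol barrier at ωB97M-V/def2-TZVP//B3LYP-D3(BJ)/def2-SVP in the gas phase, in free energy (harmonic, 1 atm), above the separated molecules. The treatment of low modes then leads to a 33.5 kcal/mol barrier at ωB97M-V/def2-TZVP//B3LYP-D3(BJ)/def2-SVP in the gas phase, in free energy (low modes after Grimme, 1 atm), above the separated molecules. The other standard state gives a 31.5 kcal/mol barrier at ωB97M-V/def2-TZVP//B3LYP-D3(BJ)/def2-SVP in the gas phase, in free energy (harmonic, 1 M), above the separated molecules. Its counterpart with treated low modes is a 31.6 kcal/mol barrier at ωB97M-V/def2-TZVP//B3LYP-D3(BJ)/def2-SVP in the gas phase, in free energy (low modes after Grimme, 1 M), above the separated molecules.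

The geometries can stay fixed while the electronic method is exchanged. Level after level on the same structures (the saddle point and the minima on both sides, from B3LYP-D3(BJ)/def2-SVP), the barrier in electronic energy above the separated molecules in the gas phase reads 12.1 kcal/mol at B3LYP-D3(BJ)/def2-SVP, 18.9 kcal/mol at M06-2X/def2-TZVP, 15.9 kcal/mol at PBE0-D3(BJ)/def2-TZVP and 17.2 kcal/mol at ωB97M-V/def2-TZVP. In electronic energy in the gas phase, the change from B3LYP-D3(BJ)/def2-SVP to M06-2X/def2-TZVP//B3LYP-D3(BJ)/def2-SVP raises the barrier, counted from the separated molecules, by 6.8 kcal/mol. Likewise, in electronic energy in the gas phase, the change from B3LYP-D3(BJ)/def2-SVP to PBE0-D3(BJ)/def2-TZVP//B3LYP-D3(BJ)/def2-SVP raises the barrier, counted from the separated molecules, by 3.8 kcal/mol.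

The step ends in the ring. The path has a reaction energy of -25.4 kcal/mol at ωB97M-V/def2-TZVP//B3LYP-D3(BJ)/def2-SVP in the gas phase, in electronic energy, between the minima at the two ends of the path. The geometry's own method gives a reaction energy of -17.3 kcal/mol at B3LYP-D3(BJ)/def2-SVP in the gas phase, in electronic energy, between the minima at the two ends of the path. The step also has a reaction energy of -33.4 kcal/mol at ωB97M-V/def2-TZVP//B3LYP-D3(BJ)/def2-SVP in the gas phase, in electronic energy, between the separate, relaxed molecules of the two sides. The blind forecast of -33.0 kcal/mol for the reaction energy in electronic energy between the separate, relaxed molecules of the two sides at ωB97M-V/def2-TZVP//B3LYP-D3(BJ)/def2-SVP in the gas phase proved 0.4 kcal/mol too high, which counts as a hit.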